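I start with the reactant, `C/[C:6](=N/N)[N:8](N)[C-:1]=[NH2+:5]`. I read off what sits where. C1 is a carbon with a formal negative charge. It has two neighbours, N5 and N8. N5 is drawn as a positively charged terminal nitrogen with two hydrogens, double-bonded to C1. N8 carries an amino group of its own and is also tied to C6. C6 bears a methyl group and a double bond to a nitrogen that carries an amino group in turn.

Now the product, `C[C:6](=N/N)/[C:1](=[N:8]/N)[NH2:5]`. C1 is bonded to C6 there. N8 is no longer attached to C6; it stays on C1. N5 is a plain amino group on C1, and the formal charges are gone.

I list the changes. C1-C6 forms. C6-N8 breaks. In the drawings C1-N5 drops to a single bond, and C1-N8 rises to a double bond. The carbon C6, with its methyl group and its hydrazone nitrogen, moves from N8 to the neighbouring C1. C1, C6 and N8 are the three atoms involved, so the reacting atoms make a ring of three at the transition state.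

My questions are these. Where along the path does the transition state lie? How far has each of the two bonds come there? How high is the climb? Where do the atoms stand when the bond changes are over?

I need conventions before any number. For the energies, barriers are counted from the minimum at the reactant end of the path; unless something else is named they are given in electronic energy, in the gas phase, at B3LYP-D3(BJ)/def2-SVP. For the bonds, bond orders are Wiberg bond orders in the IAO basis and charges are IAO charges.

I walk from the reactant end. I watch the triangle near the top, with C6 held between its old partner and its new one. The calculation gives this much: 49% into the stretch of the path in which the bonds change, the electronic energy at B3LYP-D3(BJ)/def2-SVP in the gas phase stands at 31.7 kcal/mol above the minimum at the reactant end of the path; C1-C6 is 1.69 Å long (bond order 0.59), C6-N8 is 1.58 Å long (0.69).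

Where is the saddle point itself? According to the calculation, the transition state comes at 52% of the stretch of the path in which the bonds change. In terms of progress, judged by how far the bond changes have come, the transition state is central.

Which of the two bonds has come further at that point? The calculation says that at the transition state, C1-C6 is further along than C6-N8.

Does the path pause anywhere? By the calculation, the path runs in one stage.

Now the height. The calculation puts the top at a barrier of 31.8 kcal/mol in electronic energy above the minimum at the reactant end of the path at B3LYP-D3(BJ)/def2-SVP in the gas phase. With energies recomputed on the same geometries, the calculation gives a barrier of 34.4 kcal/mol in electronic energy above the minimum at the reactant end of the path at ωB97M-V/def2-TZVP//B3LYP-D3(BJ)/def2-SVP in the gas phase.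

I go on past the top to the end of the stretch. There I look at what is left between C6 and N8, and at the new link from C1. The calculation finds that 100% into the stretch of the path in which the bonds change, the electronic energy at B3LYP-D3(BJ)/def2-SVP in the gas phase stands at 5.7 kcal/mol above the minimum at the reactant end of the path; C1-C6 is 1.52 Å long (bond order 0.95), C6-N8 is 2.15 Å long (0.06).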